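`CC/[CH:9]=[N+:2](/C)[O-:7].C[C:4]#[C:3]Br`

An ethyl group and one hydrogen sit on C9 of the nitrone, and a methyl group and an oxygen sit on N2; in the alkyne, a methyl group sits on C4 and a bromine on C3: `CC/[CH:9]=[N+:2](/C)[O-:7].C[C:4]#[C:3]Br>>CC[C@H:9]1[N:2](C)[O:7][C:3](Br)=[C:4]1C`.

As drawn, from left to right, this step is a 1,3-dipolar cycloaddition of a nitrone to an alkyne.

What does each molecule contribute? The nitrone contributes a chain of three atoms: C9, double-bonded to N2, and O7, joined to N2 by a single bond. N2 carries a formal positive charge and O7 a formal negative charge. The alkyne contributes two carbons, C4 and C3, joined by a triple bond, and neither of them bears a hydrogen.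

Which atoms become bonded? The ends of the nitrone's chain are C9 and O7, and each finds its partner in the alkyne. As drawn, C9 pairs with C4, the carbon bearing the methyl group, and O7 pairs with C3, the carbon bearing the bromine. So two bonds form: C9-C4 and O7-C3. No bond breaks.

What becomes of the multiple bonds? C9-N2 drops to a single bond. C4-C3 drops to a double bond, and this is the one multiple bond that remains between the atoms of the two reacting units. N2 and O7 stay joined, and the drawing shows a single bond between them on both sides.

What is new in the product? A five-membered ring closes through C9, N2, O7, C3 and C4, and its formal charges are gone. C9 now bears four single bonds, to its hydrogen, the ethyl group, N2 and C4, and it is drawn as a stereocentre. C3 now bears O7 beside its bromine.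

Both barriers count from the separated molecules, at B3LYP-D3(BJ)/def2-SVP, with geometries and harmonic frequencies of that level, as ideal gases at 298.15 K and 1 atm each; in this class two molecules meet at the saddle point.

Added here are the changes in zero-point energy and thermal enthalpy and the entropy term, which is minus the temperature times the change in entropy.

The barrier goes from 11.3 kcal/mol in electronic energy to 23.6 kcal/mol in free energy: by +12.3 kcal/mol.

The entropy term alone comes to +11.8 kcal/mol: at the saddle point two molecules move as one unit, and free motion has turned into vibration.

Over 201 counted reactions of the class: a median of +13.1 kcal/mol, +12.0 kcal/mol to +14.2 kcal/mol for four in five; here it lies inside that range.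

Among these reactions a correction of +13.1 kcal/mol brought the electronic barrier to the one in free energy, within a margin of 1.1 kcal/mol, in at least four cases in five.

11.3 kcal/mol plus 13.1 kcal/mol makes 24.4 kcal/mol; computed: 23.6 kcal/mol; the gap, 0.8 kcal/mol, lies inside the margin.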